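In `C=[C:1]=[CH2:6].N=[C:9]=[O:8]>>[H]/N=[C:9]1/[O:8][C:1](=C)[CH2:6]1`, the bonds to be made are C6-C9 and C1-O8, and C6-C1 and C9-O8 each drop to a single bond. The steps classed with this one are steps that start from two molecules, taken from a public data set and computed anew; they share one pattern of bonds with it: a carbon-carbon bond forms, a carbon-oxygen bond forms, a carbon-carbon double bond becomes a single bond and a carbon-oxygen double bond becomes a single bond. The sorting looks at the changing bonds and at which of them share an atom, at nothing beyond in the molecules; the members hold up to 10 non-hydrogen atoms.

What are the two molecules? One is allene, a chain of three carbons joined by two double bonds. C1 is its central carbon and bears no hydrogen, and C6 is one of its two methylene ends. The other is isocyanic acid. Its central carbon C9 bears no hydrogen and has two double bonds, one to O8 and one to a nitrogen that carries a single hydrogen. O8 has no other neighbour.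

Which atoms of each molecule meet? In allene the neighbouring pair C1 and C6 takes part, and in isocyanic acid the neighbouring pair C9 and O8. The methylene end C6 pairs with the carbon C9, and the central carbon C1 pairs with the oxygen O8. At the saddle point the reacting atoms form a ring of four atoms.

What is new in the product? It holds a four-membered ring with one oxygen in it. C6 is now a ring methylene, C1 bears the remaining methylene end by a double bond outside the ring, and C9 bears the nitrogen with its hydrogen by a double bond outside the ring.

On geometries from B3LYP-D3(BJ)/def2-SVP throughout: electronic energies in the gas phase, with barriers from the separated molecules. 54.1 kcal/mol at B3LYP/def2-SVP, 50.4 kcal/mol at B3LYP-D3(BJ)/def2-SVP: this step's barrier moves by -3.7 kcal/mol between the two. The 193 steps of its class computed alike show -5.7 kcal/mol in the median for that change, eight of ten between -7.1 kcal/mol and -4.8 kcal/mol: this step lies over the upper end of that span. For a next step of this class computed alike, add the class's median to its barrier at B3LYP/def2-SVP and allow 1.4 kcal/mol either way for the barrier at B3LYP-D3(BJ)/def2-SVP: eight of ten or more of the counted steps lay inside. Taken as it is, this step's barrier at B3LYP/def2-SVP misses the one at B3LYP-D3(BJ)/def2-SVP by 3.7 kcal/mol; once the median is added the distance is 2.0 kcal/mol (the sum: 48.4 kcal/mol): outside the allowance. The 193 steps counted include this step.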